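Begin with what the forecaster could see. It had the two structures, the bonds that change, the level, the medium and the question asked. It had no number from the calculation: no energy, no length, no bond order. You can take the same seat, with the same drawing in front of you: `CCC[C:8](=[O:6])[CH2:4][B:1](C)C>>CCC[C:8]([O:6][B:1](C)C)=[CH2:4]`.

The step drawn here, read from left to right, is a 1,3-shift of boron from carbon to oxygen in an alpha-boryl ketone.

What can you read off the drawing? On the left of the arrow, C4 is a methylene carbon joined to B1 on one side and to the carbonyl carbon C8 on the other. C8 carries O6 and a propyl chain, and B1 carries two methyl groups. On the right, B1 sits on O6, the propyl chain is still on C8, and C4 is a methylene end. Which bonds must change? B1-O6 forms and B1-C4 breaks. C4-C8 rises to a double bond, and C8-O6 drops to a single bond.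

What would someone make of that with no computer at hand? The forecaster reasoned that the boron should be strongly electron-deficient. It argued that the oxygen lone pair would be a much better partner than the carbon that boron leaves. It reasoned that a boron-oxygen bond should be considerably stronger than a boron-carbon bond. The product was expected to lie well below the reactant. The forecaster assumed that the oxygen lone pair would already be oriented toward boron. It expected the transition state to be reached with relatively little distortion. The boron-carbon bond should be stretched only moderately at that point. The boron-oxygen bond should still be long, with clear donor-acceptor contact. The forecaster concluded that an exothermic step of this kind should have an early transition state. It guessed a figure for the barrier as well. It guessed a figure for each of those two lengths as well.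

Now open the calculation, and take things in the order you would ask them. A word on the energies: barriers are counted from the reactant at its lowest located minimum; unless something else is named they are given in electronic energy, in the gas phase, at ωB97X-D/def2-SVP//B3LYP-D3(BJ)/def2-SVP. How far apart do the two ends of the reaction lie? Here you meet a reaction energy in electronic energy between the separate, relaxed molecules of the two sides at ωB97X-D/def2-SVP//B3LYP-D3(BJ)/def2-SVP in the gas phase that comes to -15.2 kcal/mol. And how high is the climb? For the climb itself, the calculation has a barrier of 10.1 kcal/mol in electronic energy above the reactant at its lowest located minimum at ωB97X-D/def2-SVP//B3LYP-D3(BJ)/def2-SVP in the gas phase. The blind forecast of 13.0 kcal/mol for the barrier in electronic energy above the reactant at its lowest located minimum at ωB97X-D/def2-SVP//B3LYP-D3(BJ)/def2-SVP in the gas phase came out 2.9 kcal/mol too high.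

What lies between the two ends? The path has a single stage.

Take the breaking bond next, the one that holds boron to carbon. The optimised structures have B1-C4 at 1.60 Å at the reactant end of the path, then B1-C4 at 1.90 Å at the transition state. The forecast of 1.82 Å for B1-C4 came out 0.08 Å too short, which counts as a hit.

Now turn to the bond that forms, on the oxygen side of boron. At the saddle point you find B1-O6 at 1.56 Å. The forecast of 1.78 Å for B1-O6 came out 0.22 Å too long. The finished bond, for comparison, comes to B1-O6 at 1.37 Å at the product end of the path.

What do the atoms themselves carry on the way up? For the next stretch, by bond order is meant the Wiberg bond order in the IAO basis, by charge the IAO charge, at B3LYP-D3(BJ)/def2-SVP. On boron you have B1 with a charge of 0.37 e at the reactant end of the path, then B1 with a charge of 0.33 e at the transition state. Oxygen comes next, with O6 with a charge of -0.41 e at the reactant end of the path, then O6 with a charge of -0.36 e at the transition state. The carbon that boron leaves shows C4 with a charge of -0.43 e at the reactant end of the path, then C4 with a charge of -0.44 e at the transition state.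

And how far has each bond come at the top of the climb? Around boron you find a bond order of 0.72 for B1-O6 and a bond order of 0.54 for B1-C4. Between the carbons and the oxygen you find a bond order of 1.33 for C4-C8 and a bond order of 1.34 for C8-O6. Put those on a scale from one end of the path to the other. B1-O6 has covered 58% of the way to its product bond order, and B1-C4 has covered 44% of the way to its product bond order. The two forming and breaking bonds have made 51% of their change in bond order on average. The blind forecast that the transition state would be early does not hold: the transition state is central.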